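The forecaster could see the drawn structures, the list of bonds that change, and the level and medium that were asked for; it could see no energy, no distance and no bond order. The starting material is `[H]/[N:2]=[C:10](/[CH:9]=[CH:8]/[NH2:5])[CH3:6]`, and the step is `[H]/[N:2]=[C:10](/[CH:9]=[CH:8]/[NH2:5])[CH3:6]>>[CH4:6].[NH:2]=[C:10]=[CH:9][C-:8]=[NH2+:5]`. Read off the drawing, the methyl carbon C6 sits on the imine carbon C10, and H8 sits on C8, which also bears the amino nitrogen N5. C6-C10 breaks, C8-H8 breaks, and C6-H8 forms, which releases methane `[CH4:6]` and leaves `[NH:2]=[C:10]=[CH:9][C-:8]=[NH2+:5]`, drawn with a negative formal charge on C8 and a positive one on N5. The atoms C6, C10, C9, C8 and H8 make up a ring of five atoms at the transition state.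

From this the forecaster reasoned that a ring of this size is a poor arrangement for handing over a hydrogen. It reasoned that cutting a methyl group from a doubly bonded carbon costs a great deal, and that the product side would offer only the strong bond of methane in return. The forecaster judged that the charge-separated heavy fragment would get only partial help from the amino lone pair. The step was therefore expected to run strongly uphill, and the saddle point was expected to lie late and to look like the products. A departing methyl group, the forecaster argued, could not stabilise itself, so that the barrier should be very high. The carbon-carbon bond was expected to be stretched well past a single bond at the saddle point, and the old bond to hydrogen was expected to be long.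

The geometry comes before the energies. The calculation gives C6-C10 measuring 1.52 Å at the reactant end of the path and C8-H8 measuring 1.09 Å. At the saddle point it gives C6-H8 at 1.35 Å and C8-H8 at 1.45 Å and C6-C10 at 2.30 Å at the transition state. On the electronic side, by bond order is meant the Wiberg bond order in the IAO basis, by charge the IAO charge, at B3LYP-D3(BJ)/def2-SVP. By that count C6-C10 has made 72% of its change in bond order at the transition state, and C8-H8 has made 57% of its change in bond order. For the hydrogen in flight, C6-H8 has made 52% of its change in bond order. The calculation also finds that the path has a single stage.

For the energies, the level is ωB97M-V/def2-TZVP//B3LYP-D3(BJ)/def2-SVP in the gas phase and the energies are given in electronic energy, unless something else is named; a barrier is counted from the minimum at the reactant end of the path. The calculation gives a reaction energy of 55.3 kcal/mol in electronic energy between the minima at the two ends of the path at ωB97M-V/def2-TZVP//B3LYP-D3(BJ)/def2-SVP in the gas phase. For the climb, on this one geometry the barrier in electronic energy above the minimum at the reactant end of the path in the gas phase comes to 87.0 kcal/mol at B3LYP-D3(BJ)/def2-SVP, 93.2 kcal/mol at M06-2X/def2-TZVP and 93.0 kcal/mol at ωB97M-V/def2-TZVP.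

The verdicts go item by item. On the position of the saddle point, the blind forecast that the transition state would be late holds: the transition state is late. On the bond to hydrogen that is given up, the blind forecast of 1.45 Å for C8-H8 at the transition state came out exactly right, which counts as a hit. On the bond to the methyl group, the forecast of 2.35 Å for C6-C10 came out 0.05 Å too long, which counts as a hit. On the height of the climb, the blind forecast of 88.0 kcal/mol for the barrier in electronic energy above the minimum at the reactant end of the path at ωB97M-V/def2-TZVP//B3LYP-D3(BJ)/def2-SVP in the gas phase came out 5.0 kcal/mol too low.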